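Bonds to make and break in `Clc1ccccc1[C:8]([CH:7]=[C:4]=[O:6])=[O:10].C[C:9]#[C:2]C>>C[c:9]1[o:10][c:8](-c2ccccc2Cl)[cH:7][c:4](=[O:6])[c:2]1C`: O10-C9 and C4-C2 form, and what has to break is one bond's worth out of each of the existing multiple bonds O10-C8, C7-C4 and C9-C2, with every atom keeping its old neighbours. As drawn, from left to right, this step is a [4+2] cycloaddition of an alpha-oxoketene with an alkyne to a 4H-pyran-4-one.

Left side, the oxoketene: C8 is a ketone carbon, double-bonded to O10 and single-bonded to both C7 and an ortho-chlorophenyl ring. The chlorine is on the ring carbon next to the one bonded to C8. C7 carries one hydrogen, the only hydrogen on any of the reacting atoms, and is double-bonded to C4. C4 is the ketene carbon, double-bonded to O6. The chain O10, C8, C7, C4 is the four-atom part of the cycloaddition. The alkyne supplies the two-atom part: C9 triple-bonded to C2, with a methyl group on each. Every atom of both reactants ends up in the one product, and both sides are neutral.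

Right side: the product's new ring has six members, five carbons and one oxygen. O10 is now bonded to both C8 and C9, and C4 to both C7 and C2, with O6 as the ring carbonyl oxygen. O10-C8 drops to a single bond. C7-C4 drops to a single bond. C8-C7 rises to a double bond. C9-C2 is a triple bond in the alkyne and a double bond in the product. The two alkyne carbons differ only by their labels, so pairing O10 with C2 and C4 with C9 gives the same product.

A reaction energy is the difference between the separate, relaxed molecules of the two sides; one set of geometries, optimised at B3LYP-D3(BJ)/def2-SVP, serves both levels; the energies are electronic, in the gas phase. At B3LYP/def2-SVP this step's reaction energy is -53.3 kcal/mol; at B3LYP-D3(BJ)/def2-SVP it is -60.9 kcal/mol: a shift of -7.6 kcal/mol. Within the class, over 277 counted steps, the shift has a median of -6.0 kcal/mol, eight of ten from -7.2 kcal/mol to -4.8 kcal/mol; this step is among those counted and lies under that span. Given a further step of the class, its reaction energy at B3LYP/def2-SVP less 6.0 kcal/mol stands for the one at B3LYP-D3(BJ)/def2-SVP, allowing 1.2 kcal/mol, as far as that span reaches from the median; it is the shift's spread that the margin measures: how near either level comes to the true value is another matter. On this step: -53.3 kcal/mol less 6.0 kcal/mol gives -59.3 kcal/mol, against -60.9 kcal/mol at B3LYP-D3(BJ)/def2-SVP, 1.6 kcal/mol away, outside the margin.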